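`COC(=O)C[C:2]1([C:1](C)=O)[CH:7]=[CH:3][CH:6]=[CH:4]1>>COC(=O)C[C:2]1=[CH:4][CH:6]=[CH:3][C@@H:7]1[C:1](C)=O`

`C[C:1](=O)[C:2]1(c2cccnc2)[CH:7]=[CH:3][CH:6]=[CH:4]1>>C[C:1](=O)[C@H:7]1[C:2](c2cccnc2)=[CH:4][CH:6]=[CH:3]1`

One class holds both reactions shown: taken from left to right as drawn, either one is a [1,5]-sigmatropic shift of an acyl group around a cyclopentadiene ring.

The (methoxycarbonyl)methyl member and the 3-pyridyl member share a cyclopentadiene ring and an acetyl group, and the same atom labels serve for both. On the left-hand side of each reaction, C2 is the saturated ring carbon: it is bonded to C1 of the acetyl group and to the ring carbons C4 and C7, and the ring double bonds are C7-C3 and C6-C4. On the right-hand side, the acetyl group stands on C7, which bears one hydrogen and is the saturated ring carbon. The right-hand side has the new bond C1-C7, and C1-C2 is lost. Within the ring, C2-C4 and C3-C6 rise to double bonds, while C7-C3 and C6-C4 drop to single bonds. The one group that is changed stands on C2: a (methoxycarbonyl)methyl group in the (methoxycarbonyl)methyl member, a 3-pyridyl ring in the 3-pyridyl member. It sits on an atom whose bonds change, on both sides of the reaction. On the left-hand side it shares C2 with the acetyl group; on the right-hand side it stands on the doubly bonded C2, next to C7, which bears the acetyl group.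

Lower means more negative or less positive, and a lower member is named only where the two differ by more than 1.0 kcal/mol; neither the kind of energy nor the level changes: each number is an electronic reaction energy at B3LYP-D3(BJ)/def2-SVP; the four numbers rest on the structures optimised in the gas phase; both reaction energies are defined alike: the difference between the reactant and the product, each at its lowest located minimum, with the left-hand side subtracted.

For the reaction energy in the gas phase the calculation returns -1.3 kcal/mol for the (methoxycarbonyl)methyl member and -9.8 kcal/mol for the 3-pyridyl member; the 3-pyridyl member's reaction energy is the lower of the two, by 8.5 kcal/mol.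

Taken in a conductor-like polarizable continuum model of toluene, the reaction energy is -1.8 kcal/mol in the (methoxycarbonyl)methyl member's case and -9.6 kcal/mol in the 3-pyridyl member's; the two differ by 7.8 kcal/mol, with the 3-pyridyl member the lower.

The difference, the 3-pyridyl member's reaction energy less the (methoxycarbonyl)methyl member's, is itself a reaction energy: that of a formal exchange, the 3-pyridyl member's reaction run forwards and the (methoxycarbonyl)methyl member's run backwards.

From the gas phase to the conductor-like model of toluene, -0.5 kcal/mol is the shift of the (methoxycarbonyl)methyl member's reaction energy and +0.2 kcal/mol that of the 3-pyridyl member's; that takes the difference from -8.5 kcal/mol to -7.8 kcal/mol: a change of 0.7 kcal/mol.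

For this class the count runs over 126 pairs, which draw on 121 reactions: one reaction energy shifts by 0.2 kcal/mol and a pair's difference by 0.1 kcal/mol (median sizes); in eight pairs out of ten the difference changes by 0.3 kcal/mol at most; of 60 pairs with a lower member in the gas phase, that member is still the lower in the conductor-like model of toluene in 56, the other one in none, and the call is too close in 4; that count includes this pair.

Looking ahead to the next pair of this class, take the difference in the conductor-like model of toluene to be its value in the gas phase: within 0.3 kcal/mol of that value eight times out of ten; the ranking is kept in 56 of 60 ranked pairs; single reaction energies are shifted at least twice as much, 0.2 kcal/mol against 0.1 kcal/mol in the median; agreement between the two settings is counted; the accuracy of the continuum model is a separate matter.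

Held against that rule, this pair's difference changes by 0.7 kcal/mol, outside the rule's 0.3 kcal/mol; the ranking is the same both times: the 3-pyridyl member lies lower in the gas phase and in the conductor-like model of toluene.

How often such an estimate holds was counted on some computed cases of the class; for further cases it may hold less often.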